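`FC(F)[C:3](=[CH2:7])[CH2:8][O:5][C:2]#[N:4]`

The difluoromethyl group sits on C3, the middle carbon of the allyl unit. C3 carries the terminal methylene C7 through the double bond and the methylene C8 through a single bond. C8 bears the oxygen O5, and O5 leads to C2, which is triple-bonded to N4. The reaction as drawn is `FC(F)[C:3](=[CH2:7])[CH2:8][O:5][C:2]#[N:4]>>FC(F)[C:3]([CH2:7][N:4]=[C:2]=[O:5])=[CH2:8]`. As drawn, from left to right, this step is a [3,3]-sigmatropic rearrangement of an allylic cyanate or thiocyanate to an isocyanate or isothiocyanate. N4-C7 forms and O5-C8 breaks. C3-C7 drops to a single bond and C8-C3 rises to a double bond, while C2-O5 rises to a double bond and N4-C2 drops to a double bond. The atoms C7, C3, C8, O5, C2 and N4 form a ring of six atoms at the transition state.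

The forecaster reasoned that no charge would develop in full along the step. The forecaster expected the polar heteroatom termini to keep the barrier below that of an all-carbon rearrangement. The forecaster reasoned that the difluoromethyl group on the pivot carbon would have a small effect on the barrier. The forecaster judged an isocyanate to be more stable than the isomeric cyanate. It reasoned that a carbon-oxygen double bond with a nitrogen-carbon single bond would beat a carbon-oxygen single bond with a cyano group. The step should release energy on that account.

Energies are given in electronic energy at ωB97M-V/def2-TZVP//B3LYP-D3(BJ)/def2-SVP in the gas phase and a barrier is counted from the reactant at its lowest located minimum, unless something else is named. The climb to the saddle point comes to a barrier of 19.6 kcal/mol above the reactant at its lowest located minimum, in electronic energy at ωB97M-V/def2-TZVP//B3LYP-D3(BJ)/def2-SVP in the gas phase. The blind forecast of 25.0 kcal/mol for the barrier in electronic energy above the reactant at its lowest located minimum at ωB97M-V/def2-TZVP//B3LYP-D3(BJ)/def2-SVP in the gas phase lies 5.4 kcal/mol over the calculated value. The same saddle point can be quoted in other kinds of energy. Zero-point energy brings a barrier of 18.2 kcal/mol above the reactant at its lowest located minimum, in electronic energy with zero-point energy at ωB97M-V/def2-TZVP//B3LYP-D3(BJ)/def2-SVP in the gas phase. Enthalpy comes next, with a barrier of 17.8 kcal/mol above the reactant at its lowest located minimum, in enthalpy at ωB97M-V/def2-TZVP//B3LYP-D3(BJ)/def2-SVP in the gas phase. The harmonic treatment of free energy yields a barrier of 19.2 kcal/mol above the reactant at its lowest located minimum, in free energy (harmonic, 1 atm) at ωB97M-V/def2-TZVP//B3LYP-D3(BJ)/def2-SVP in the gas phase. For the other standard state the calculation has a barrier of 19.2 kcal/mol above the reactant at its lowest located minimum, in free energy (harmonic, 1 M) at ωB97M-V/def2-TZVP//B3LYP-D3(BJ)/def2-SVP in the gas phase.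

The treatment of low modes after Grimme places the entropy of each vibration between that of a harmonic oscillator and that of a free rotor, closer to the rotor the softer the vibration, while zero-point energy and enthalpy stay harmonic. That treatment gives a barrier of 18.7 kcal/mol above the reactant at its lowest located minimum, in free energy (low modes after Grimme, 1 atm) at ωB97M-V/def2-TZVP//B3LYP-D3(BJ)/def2-SVP in the gas phase. The matching value for the other standard state is a barrier of 18.7 kcal/mol above the reactant at its lowest located minimum, in free energy (low modes after Grimme, 1 M) at ωB97M-V/def2-TZVP//B3LYP-D3(BJ)/def2-SVP in the gas phase. The path also has a starting point of its own, and from there the calculation has a barrier of 19.6 kcal/mol above the minimum at the reactant end of the path, in electronic energy at ωB97M-V/def2-TZVP//B3LYP-D3(BJ)/def2-SVP in the gas phase.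

The step leads to `C=C(CN=C=O)C(F)F`. The step has a reaction energy that comes to -28.1 kcal/mol between the reactant and the product, each at its lowest located minimum, in electronic energy at ωB97M-V/def2-TZVP//B3LYP-D3(BJ)/def2-SVP in the gas phase. The blind forecast of -20.0 kcal/mol for the reaction energy in electronic energy between the reactant and the product, each at its lowest located minimum at ωB97M-V/def2-TZVP//B3LYP-D3(BJ)/def2-SVP in the gas phase lies 8.1 kcal/mol over the calculated value. The path itself shows a reaction energy that comes to -26.8 kcal/mol between the minima at the two ends of the path, in electronic energy at ωB97M-V/def2-TZVP//B3LYP-D3(BJ)/def2-SVP in the gas phase. Last comes a reaction energy that comes to -30.9 kcal/mol between the minima at the two ends of the path, in electronic energy at B3LYP-D3(BJ)/def2-SVP in the gas phase.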